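Look at this reaction, and start with the groups on the atoms that react: `CC(C)(C)[C:1]1([N+:5](=[O:4])[O-:2])CC[CH2:3]1>>CC(C)(C)[C:1]1=[CH:3]CC1.[N:5](=[O:4])[OH:2]`. C1 carries a nitro group through N5 and, beside it, a tert-butyl group, while C3, its neighbour in the ring, is a methylene carbon bearing H3. As drawn, from left to right, this step is a five-centre loss of nitrous acid from a nitroalkane.

What is the molecule on the left? It is a cyclobutane, and the ring as drawn has four carbons. In its nitro group, N5 has a double bond to O4 and a single bond to O2, with a formal positive charge on N5 and a formal negative charge on O2.

What stands on the right? You have two molecules and no formal charges. One is a cyclobutene with the tert-butyl group on C1. The other is nitrous acid, where N5 has a double bond to O4 and a single bond to O2, and O2 bears the former H3.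

Which bond is new? H3-O2 forms, as H3 passes from C3 to O2. Which are gone? H3-C3 breaks and C1-N5 breaks. C3-C1 rises to a double bond. On the product side, C1 has three neighbours, the tert-butyl group and two ring carbons, and C3 carries one hydrogen.

By reaction energy is meant the difference between the separate, relaxed molecules of the two sides; both levels are run on one set of geometries, from B3LYP-D3(BJ)/def2-SVP; the comparison is of electronic energies in the gas phase. For this step the calculation gives a reaction energy of 30.4 kcal/mol at B3LYP-D3(BJ)/def2-SVP and of 23.3 kcal/mol at B3LYP-D3(BJ)/def2-TZVP, a shift of -7.1 kcal/mol. Within the class, over 94 counted steps, the shift has a median of -6.4 kcal/mol, eight of ten from -7.4 kcal/mol to -5.5 kcal/mol; among those counted, this step lies inside that span. For a further step of this class, the reaction energy at B3LYP-D3(BJ)/def2-TZVP is estimated as the one at B3LYP-D3(BJ)/def2-SVP less 6.4 kcal/mol, allowing 1.0 kcal/mol, that span's farthest reach from its median; it is the shift's spread that the margin measures: how near either level comes to the true value is another matter. Worked on this step, 30.4 kcal/mol less 6.4 kcal/mol makes 24.0 kcal/mol; at B3LYP-D3(BJ)/def2-TZVP the calculation gives 23.3 kcal/mol, a gap of 0.7 kcal/mol, inside the margin; the rule aside, 7.1 kcal/mol separates the value at B3LYP-D3(BJ)/def2-SVP from the value at B3LYP-D3(BJ)/def2-TZVP.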